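`COc1ccc([N+:5]([CH-:8][CH:7]=[CH2:2])=[CH2:1])cc1`

The bond to make is C1-C2, and the bonds that change order are C8-C7, N5-C1 and C7-C2, all in `COc1ccc([N+:5]([CH-:8][CH:7]=[CH2:2])=[CH2:1])cc1>>COc1ccc([N:5]2[CH:8]=[CH:7][CH2:2][CH2:1]2)cc1`. The step drawn here, read from left to right, is a 1,5-electrocyclisation of a C-vinyl azomethine ylide.

Start with the reactant, `[CH2:2]=[CH:7][CH-:8][N+:5](=[CH2:1])c1ccc(OC)cc1`, and read it atom by atom. N5 carries a formal plus charge and has three neighbours: C1, C8 and a carbon of the aryl ring. C1 is a methylene end, double-bonded to N5. C8 carries the formal minus charge and one hydrogen, and it sits between N5 and C7. C7 also has one hydrogen and is double-bonded to C2, and C2 is another methylene end. So the chain runs C1, N5, C8, C7, C2, with a methylene group at each terminus and nitrogen inside the chain. The two formal charges cancel, and the molecule is neutral overall.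

Now the product, `COc1ccc([N:5]2[CH:8]=[CH:7][CH2:2][CH2:1]2)cc1`, a dihydropyrrole with the aryl group on nitrogen. Its ring has five atoms: N5, C8, C7, C2 and C1. It carries no formal charges.

Getting from one to the other, reading left to right: C1-C2 forms and closes the ring. N5-C1 drops to a single bond. C8-C7 rises to a double bond. C7-C2 drops to a single bond. Nothing breaks outright, nothing leaves, and no hydrogen moves, so both sides have the same atoms. The carbon-carbon double bond of the drawn reactant has shifted along the chain and now stands between C8 and C7, with C8 attached to nitrogen. C1 and C2 end up as two neighbouring methylene groups of the ring.

What sits on the reacting atoms: N5 bears the aryl group, a phenyl ring with a methoxy group para to the nitrogen. That is the one substituent on the whole five-atom chain. C1 and C2 each carry two hydrogens, and C7 and C8 each carry one, so every carbon of the chain has hydrogen as its sole substituent. The methoxy group stands on the far side of the aryl ring from N5, in both the reactant and the product.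

A bond's progress is the share made of its change in Wiberg bond order from end to end of the path; the energies, electronic, in the gas phase, at B3LYP-D3(BJ)/def2-SVP, count from the minimum at the reactant end of the path. The step has a barrier of 9.2 kcal/mol and a reaction energy of -40.4 kcal/mol. The saddle point has C1-C2 at 2.47 Å (bond order 0.44). The 95 steps of its class, computed alike, have a median of 31% for how far the forming bond has come at the saddle point, and eight of ten lie between 30% and 33%; here it is 32%: this step lies at the upper edge of that span, within a point of its end. Of these steps the half with a reaction energy of -40.9 kcal/mol or under has its saddle points at a median of 31%, the other half at 32%: within a point of each other: in this class the two halves do not part; this step is of the less downhill half. Three classes computed alike, in the order of their median reaction energies, each with that median and with the median of how far the bonds have come at its saddle points: this step's class, 95 steps: -40.9 kcal/mol, 31%; a loss of carbon dioxide from a beta-lactone ([2+2] cycloreversion to an alkene), 170 steps: -14.9 kcal/mol, 59%; a loss of dinitrogen from a 2,5-disubstituted tetrazole to a nitrile imine, 256 steps: +19.1 kcal/mol, 68%. On a next step of this step's class allow for 2 points to either side of the class's median: eight of ten or more of its steps lie within that.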